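`OC[c:8]1[n:9][n:1][cH:3][n:10][n:4]1.CO[C:5]#[CH:2]`

Two bonds have to be made in this step, C8-C2 and C3-C5, and here it is as drawn: `OC[c:8]1[n:9][n:1][cH:3][n:10][n:4]1.CO[C:5]#[CH:2]>>CO[C:5]1=[CH:2][C@:8]2(CO)[N:9]=[N:1][C@H:3]1[N:10]=[N:4]2`. None has to be broken outright.

The step drawn here, read from left to right, is a Diels-Alder reaction of an azine with an alkyne.

Now read the atoms with me. C8 carries the hydroxymethyl group and C3 carries a hydrogen. These two ring carbons stand opposite each other, with N9 and N1 between them on one side and N10 and N4 on the other. On the alkyne, C5 carries the methoxy group and C2 a hydrogen. What else must change? Look at the drawn product: N9-N1 rises to a double bond, and so does N4-N10. C8-N9, C8-N4, N1-C3 and N10-C3 each drop to a single bond. C2-C5 goes from triple to double.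

So you have three open questions. How high is the barrier? From which starting point do you count it? And what does the choice of method do to the number?

Settle the terms now: what follows is electronic energy at ωB97M-V/def2-TZVP on geometries from B3LYP-D3(BJ)/def2-SVP in the gas phase, with each barrier counted from the separated molecules, wherever nothing else is named. The calculation finds a barrier of 13.8 kcal/mol in electronic energy above the separated molecules at ωB97M-V/def2-TZVP//B3LYP-D3(BJ)/def2-SVP in the gas phase.

What if you start from the complex of the two partners, the minimum at the reactant end of the path? Counted from there, the same saddle point stands at a barrier of 20.1 kcal/mol in electronic energy above the complex of the two partners at ωB97M-V/def2-TZVP//B3LYP-D3(BJ)/def2-SVP in the gas phase.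

How far apart do the two zeros lie at the level of the geometries? Counted from the complex of the two partners the barrier in electronic energy at B3LYP-D3(BJ)/def2-SVP in the gas phase is 9.2 kcal/mol higher than counted from the separated molecules. One caution: in a basis of this size each partner borrows the other's basis functions once the two are close, which lowers the complex and the transition state by a few kcal/mol against the separated molecules (basis-set superposition).

Now fix the zero at the separated molecules and vary the method. What does each one give? Keeping the structures of the saddle point and of the minima on both sides as B3LYP-D3(BJ)/def2-SVP gave them, the barrier in electronic energy above the separated molecules in the gas phase is 9.5 kcal/mol at B3LYP-D3(BJ)/def2-SVP, 7.8 kcal/mol at B3LYP-D3(BJ)/6-31G(d), 11.7 kcal/mol at M06-2X/6-311+G(d,p), 15.1 kcal/mol at ωB97X-D/6-311+G(d,p) and 13.8 kcal/mol at ωB97M-V/def2-TZVP.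

What are the shifts against the geometry's own level? Keep the functional and swap the basis: in electronic energy in the gas phase, the change from B3LYP-D3(BJ)/def2-SVP to B3LYP-D3(BJ)/6-31G(d)//B3LYP-D3(BJ)/def2-SVP lowers the barrier, counted from the separated molecules, by 1.7 kcal/mol. Swap the functional as well, and in electronic energy in the gas phase, the change from B3LYP-D3(BJ)/def2-SVP to M06-2X/6-311+G(d,p)//B3LYP-D3(BJ)/def2-SVP raises the barrier, counted from the separated molecules, by 2.2 kcal/mol. With the last of the three, in electronic energy in the gas phase, the change from B3LYP-D3(BJ)/def2-SVP to ωB97X-D/6-311+G(d,p)//B3LYP-D3(BJ)/def2-SVP raises the barrier, counted from the separated molecules, by 5.6 kcal/mol.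

Where does the step lead? The step has a -40.3 kcal/mol reaction energy in electronic energy between the minima at the two ends of the path at B3LYP-D3(BJ)/def2-SVP in the gas phase. It has a -44.2 kcal/mol reaction energy in electronic energy between the minima at the two ends of the path at ωB97M-V/def2-TZVP//B3LYP-D3(BJ)/def2-SVP in the gas phase.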